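`C[N+:5](=[CH2:4])[CH-:2]/[CH:1]=[C:9](/c1cccc(F)c1)[CH3:3]`

The bonds to make and break are H3-C4 and H3-C3, and we write them into the step on the board: `C[N+:5](=[CH2:4])[CH-:2]/[CH:1]=[C:9](/c1cccc(F)c1)[CH3:3]>>C[N:5]([CH3:4])/[CH:2]=[CH:1]\[C:9](c1cccc(F)c1)=[CH2:3]`. On the left, H3 belongs to C3, the methyl carbon on C9, and C9 also carries the fluorophenyl ring. C4 is the methylene end on N5, which bears the positive formal charge, while C2 bears the negative one. On the right, C4 has become a methyl group on a neutral N5. H3-C3 breaks and H3-C4 forms. Along the chain, C3-C9 rises to a double bond, C9-C1 drops to a single bond, C1-C2 rises to a double bond, and N5-C4 drops to a single bond. As drawn, from left to right, this step is a [1,6] shift of hydrogen from a methyl group, cis to the dipole on the far carbon of the vinyl group, to the methylene end of a vinyl azomethine ylide, giving an N-methyl-1-aminodiene.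

We locate the saddle point and the minima on both sides at B3LYP-D3(BJ)/def2-SVP in the gas phase. Each of the three other levels is a single point on those geometries. What does each of them do to the barrier? And how high does the barrier stand at each level? Unless the sentence names something else, read every energy as electronic energy at B3LYP-D3(BJ)/def2-SVP in the gas phase and every barrier as measured from the reactant at its lowest located minimum.

We begin with the level whose name differs from that of the geometry's level in the basis set alone. In electronic energy in the gas phase, the change from B3LYP-D3(BJ)/def2-SVP to B3LYP-D3(BJ)/6-31G(d)//B3LYP-D3(BJ)/def2-SVP moves the barrier, counted from the reactant at its lowest located minimum, by 0.3 kcal/mol: the two values count as about the same. Then come two levels with another functional and another basis set. In electronic energy in the gas phase, the change from B3LYP-D3(BJ)/def2-SVP to M06-2X/6-311+G(d,p)//B3LYP-D3(BJ)/def2-SVP raises the barrier, counted from the reactant at its lowest located minimum, by 1.2 kcal/mol. In electronic energy in the gas phase, the change from B3LYP-D3(BJ)/def2-SVP to ωB97X-D/def2-TZVP//B3LYP-D3(BJ)/def2-SVP moves the barrier, counted from the reactant at its lowest located minimum, by 1.0 kcal/mol: the two values count as about the same.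

Now we write the barriers themselves on the board, in the same order, starting from the geometry's own level. The calculation finds a barrier of 6.5 kcal/mol above the reactant at its lowest located minimum, in electronic energy at B3LYP-D3(BJ)/def2-SVP in the gas phase. Next on the board stands a barrier of 6.2 kcal/mol above the reactant at its lowest located minimum, in electronic energy at B3LYP-D3(BJ)/6-31G(d)//B3LYP-D3(BJ)/def2-SVP in the gas phase. The third entry is a barrier of 7.7 kcal/mol above the reactant at its lowest located minimum, in electronic energy at M06-2X/6-311+G(d,p)//B3LYP-D3(BJ)/def2-SVP in the gas phase. The fourth entry is a barrier of 7.5 kcal/mol above the reactant at its lowest located minimum, in electronic energy at ωB97X-D/def2-TZVP//B3LYP-D3(BJ)/def2-SVP in the gas phase.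

What about the two ends of the step, the ylide side and the diene side of our drawing? We keep the same order of levels. Computed on these minima, the step has a reaction energy of -18.1 kcal/mol between the reactant and the product, each at its lowest located minimum, in electronic energy at B3LYP-D3(BJ)/def2-SVP in the gas phase. Beneath it we write a reaction energy of -19.6 kcal/mol between the reactant and the product, each at its lowest located minimum, in electronic energy at B3LYP-D3(BJ)/6-31G(d)//B3LYP-D3(BJ)/def2-SVP in the gas phase. Then comes a reaction energy of -22.5 kcal/mol between the reactant and the product, each at its lowest located minimum, in electronic energy at M06-2X/6-311+G(d,p)//B3LYP-D3(BJ)/def2-SVP in the gas phase. The last line on the board holds a reaction energy of -22.0 kcal/mol between the reactant and the product, each at its lowest located minimum, in electronic energy at ωB97X-D/def2-TZVP//B3LYP-D3(BJ)/def2-SVP in the gas phase.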